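Everything that can be said before any calculation lies in the two drawings. The alcohol `[OH:8][CH2:7]c1ccc(Br)cc1` carries a benzene ring with bromine at the para position, and the ring is joined to C7. That carbon holds two hydrogens, one of them H7, and the oxygen O8, which in turn holds H8. The imine `[CH2:6]=[N:3]C1CC1` has a cyclopropyl group on its nitrogen N3, and N3 is double-bonded to C6, a methylene end with two hydrogens and nothing else. The bromine sits on the ring, several atoms away from C7, while the cyclopropyl group sits directly on a reacting atom.

The reaction as drawn is `Brc1ccc([CH2:7][OH:8])cc1.C1CC1[N:3]=[CH2:6]>>Brc1ccc([CH:7]=[O:8])cc1.C1CC1[NH:3][CH3:6]`. The step drawn here, read from left to right, is an uncatalysed transfer of two hydrogens from an alcohol to an imine. Read from the drawing, H7 passes from C7 to C6, and H8 passes from O8 to N3. Two bonds form, H7-C6 and H8-N3, and two break, H7-C7 and O8-H8. Between the heavy atoms, C7-O8 rises to a double bond, and C6-N3 drops to a single bond. On the right stand the aldehyde `[O:8]=[CH:7]c1ccc(Br)cc1`, with the ring still on C7, and the amine `[CH3:6][NH:3]C1CC1`, in which N3 holds the former H8 and C6 has become a methyl group. Each of the four atoms C7, O8, C6 and N3 takes part in exactly one hydrogen transfer.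

Two things stay open in the drawings: how far along the stretch of bond change the highest point comes, and how high it lies. Energies and bond orders need a convention. The setting, unless another is named: electronic energy, B3LYP-D3(BJ)/def2-SVP, the gas phase, with a barrier measured from the complex of the two partners. Bond orders are Wiberg bond orders in the IAO basis. The path runs in one stage. Along it, the atoms to watch are H7 and H8, each with the atom it leaves and the atom it joins. Once 2% of the stretch of the path in which the bonds change lies behind, the electronic energy at B3LYP-D3(BJ)/def2-SVP in the gas phase has come to 13.6 kcal/mol above the complex of the two partners; H7-C6 measures 1.89 Å (bond order 0.06), H8-N3 measures 1.64 Å (0.14), H7-C7 measures 1.11 Å (0.87), O8-H8 measures 0.99 Å (0.73).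

Where does the transition state lie? The transition state comes at 41% of the stretch of the path in which the bonds change. How far have the four bonds changed at that point? The four forming and breaking bonds have made 48% of their change in bond order at the transition state, on average: by that measure (under 40% early, over 60% late) it is central; where it lies on the way, in per cent of the stretch, is another measure. And how high is it? The climb comes out as a 31.0 kcal/mol barrier at B3LYP-D3(BJ)/def2-SVP in the gas phase, in electronic energy, above the complex of the two partners. Beside it stands a 37.5 kcal/mol barrier at ωB97M-V/def2-TZVP//B3LYP-D3(BJ)/def2-SVP in the gas phase, in electronic energy, above the complex of the two partners.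

Then the bonds to look at are H7-C6, H8-N3, H7-C7 and O8-H8. Once 74% of the stretch of the path in which the bonds change lies behind, the electronic energy at B3LYP-D3(BJ)/def2-SVP in the gas phase has come to 10.7 kcal/mol above the complex of the two partners; H7-C6 measures 1.12 Å (bond order 0.85), H8-N3 measures 1.02 Å (0.82), H7-C7 measures 1.82 Å (0.08), O8-H8 measures 1.66 Å (0.08). At 74% of that stretch the path is not yet at its end: the energy there lies 16.0 kcal/mol above the minimum at the product end of the path. The calculation arrives at a -5.3 kcal/mol reaction energy at B3LYP-D3(BJ)/def2-SVP in the gas phase, in electronic energy, between the minima at the two ends of the path.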